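Two bonds have to be made in `CC/[CH:7]=[N+:4](/C)[O-:6].C[C:9](C)=[CH:8][N+](=O)[O-]>>CC[C@@H:7]1[N:4](C)[O:6][C:9](C)(C)[C@H:8]1[N+](=O)[O-]`: C7-C8 and O6-C9. Which atoms carry what? C7 bears the ethyl group and is double-bonded to N4, and N4 carries the methyl group and O6, with a positive formal charge on N4 and a negative one on O6. On the other molecule, C8 bears the nitro group and C9 bears two methyl groups. And what has to give way? You will find no single bond broken in the drawing: C7-N4 drops to a single bond, and C8-C9 drops to a single bond. In the product you then have a five-membered ring of C7, N4, O6, C9 and C8.

As drawn, from left to right, this step is a 1,3-dipolar cycloaddition of a nitrone to an alkene.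

Where do the structures come from? The saddle point, which has the endo shape, and the minima on both sides were optimised at B3LYP-D3(BJ)/def2-SVP, and every other level you meet here is a single point on those geometries. Two questions are open now. How high is the barrier, and how far does that number differ from level to level?

One convention before you read any energy: unless the sentence names something else, read every energy as electronic energy at B3LYP-D3(BJ)/def2-SVP in the gas phase and every barrier as measured from the separated molecules. The calculation finds a 3.2 kcal/mol barrier above the separated molecules, in electronic energy at B3LYP-D3(BJ)/def2-SVP in the gas phase. For the whole step you get a reaction energy of -29.2 kcal/mol between the separate, relaxed molecules of the two sides, in electronic energy at B3LYP-D3(BJ)/def2-SVP in the gas phase.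

Now take M06-2X/6-31G(d). Here the computed climb comes out as a 3.7 kcal/mol barrier above the separated molecules, in electronic energy at M06-2X/6-31G(d)//B3LYP-D3(BJ)/def2-SVP in the gas phase. The step as a whole comes to a reaction energy of -39.3 kcal/mol between the separate, relaxed molecules of the two sides, in electronic energy at M06-2X/6-31G(d)//B3LYP-D3(BJ)/def2-SVP in the gas phase. What is the shift? From B3LYP-D3(BJ)/def2-SVP to M06-2X/6-31G(d)//B3LYP-D3(BJ)/def2-SVP the barrier, counted from the separated molecules, moves by 0.5 kcal/mol: the two values count as about the same; both barriers are in electronic energy in the gas phase.

Keep that functional's name and take another basis set, and you are at M06-2X/def2-TZVP. What do you read there? The climb stands at a 9.4 kcal/mol barrier above the separated molecules, in electronic energy at M06-2X/def2-TZVP//B3LYP-D3(BJ)/def2-SVP in the gas phase. For the step as a whole, the calculation has a reaction energy of -31.2 kcal/mol between the separate, relaxed molecules of the two sides, in electronic energy at M06-2X/def2-TZVP//B3LYP-D3(BJ)/def2-SVP in the gas phase. From B3LYP-D3(BJ)/def2-SVP to M06-2X/def2-TZVP//B3LYP-D3(BJ)/def2-SVP the barrier, counted from the separated molecules, rises by 6.2 kcal/mol; both barriers are in electronic energy in the gas phase.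

Then comes a different functional with its own basis set, ωB97X-D/6-311+G(d,p). Its climb is an 8.1 kcal/mol barrier above the separated molecules, in electronic energy at ωB97X-D/6-311+G(d,p)//B3LYP-D3(BJ)/def2-SVP in the gas phase. The whole step stands at a reaction energy of -31.5 kcal/mol between the separate, relaxed molecules of the two sides, in electronic energy at ωB97X-D/6-311+G(d,p)//B3LYP-D3(BJ)/def2-SVP in the gas phase. From B3LYP-D3(BJ)/def2-SVP to ωB97X-D/6-311+G(d,p)//B3LYP-D3(BJ)/def2-SVP the barrier, counted from the separated molecules, rises by 4.9 kcal/mol; both barriers are in electronic energy in the gas phase.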